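When these two molecules meet, which one hands electrons to the other? Here is the step on the board: `C[C:4](C)=[N+:6]([O-])[O-].CC(C)(F)[CH:8]=[O:1]>>CC(C)(F)[C@@H:8]([C:4](C)(C)[N+:6](=O)[O-])[O-:1]`. As drawn, from left to right, this step is an addition of a nitronate to an aldehyde, the carbon-carbon step of the Henry reaction. Partner A is `C[C:4](C)=[N+:6]([O-])[O-]`, which bears C4 and N6, and partner B is `CC(C)(F)[CH:8]=[O:1]`, which bears O1 and C8.

What does the drawing ask of you? One new bond forms, C4-C8. C4 carries two methyl groups and is double-bonded to N6, which bears two oxygens with a formal negative charge on each. C8 carries a hydrogen and is double-bonded to O1, and its other neighbour is a carbon with a fluorine atom and two methyl groups. Across the arrow, C4-N6 drops to a single bond, one N6-O bond rises to a double bond, C8-O1 drops to a single bond, and O1 ends up with a negative charge.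

Now, who gives? Start with the frontier orbitals: the gap from the HOMO of partner A to the LUMO of partner B at B3LYP-D3(BJ)/ma-def2-SVP (with p functions on hydrogen), 3.4 eV, is smaller than the gap from the HOMO of partner B to the LUMO of partner A at B3LYP-D3(BJ)/ma-def2-SVP (with p functions on hydrogen), 7.9 eV. Next come the charges, and you need the convention for them: charges are IAO charges and bond orders are Wiberg bond orders in the IAO basis, at B3LYP-D3(BJ)/ma-def2-SVP (with p functions on hydrogen). Partner A has given up 0.47 e of charge at the transition state, and partner B has taken up 0.47 e of charge at the transition state. Follow the aldehyde carbon along the way and you go from C8 with a charge of 0.28 e at the reactant end of the path to C8 with a charge of 0.19 e at the transition state.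

How close are the two carbons at the saddle point? The optimised structure has C4-C8 measuring 2.04 Å, set against C4-C8 measuring 1.65 Å at the product end of the path. And how far has the new bond come? C4-C8 has covered 56% of the way to its product bond order at the transition state. What about the two bonds drawn double on the left? The transition state has C4-N6 with a bond order of 1.11 and C8-O1 with a bond order of 1.45. The saddle point is central, and the path runs in one stage.

How high is the climb, then? You need the ground rules for energies here: the level is ωB97M-V/def2-TZVP//B3LYP-D3(BJ)/ma-def2-SVP (with p functions on hydrogen) in a conductor-like polarizable continuum model of dimethyl sulfoxide, the energies are given in electronic energy and a barrier is counted from the separated molecules, unless something else is named; the geometries were optimised in that medium too. The calculation gives a 2.3 kcal/mol barrier at ωB97M-V/def2-TZVP//B3LYP-D3(BJ)/ma-def2-SVP (with p functions on hydrogen) in a conductor-like polarizable continuum model of dimethyl sulfoxide, in electronic energy, above the separated molecules. And where does the step end? It arrives at a reaction energy of -6.4 kcal/mol at ωB97M-V/def2-TZVP//B3LYP-D3(BJ)/ma-def2-SVP (with p functions on hydrogen) in a conductor-like polarizable continuum model of dimethyl sulfoxide, in electronic energy, between the separate, relaxed molecules of the two sides.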